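Start with what sits on the reacting atoms in `C/[N+:3]([O-:2])=[CH:5]/c1ccccc1F.c1coc([C:7]#[CH:6])n1>>C[N:3]1[O:2][C:7](c2ncco2)=[CH:6][C@@H:5]1c1ccccc1F`. C5 carries a hydrogen and an ortho-fluorophenyl ring, and it is double-bonded to N3. N3 carries a methyl group and O2. On the other partner, C6 carries only a hydrogen, and C7 carries the oxazole ring. C5-C6 and O2-C7 are the two bonds that form, C5-N3 drops to a single bond, and C6-C7 drops from a triple to a double bond. The product ring holds five atoms: N3, O2, C7, C6 and C5.

As drawn, from left to right, this step is a 1,3-dipolar cycloaddition of a nitrone to an alkyne.

The forecaster reasoned that the oxazole ring would lower the empty orbital of the alkyne. It expected this to help the filled orbital of the nitrone interact with the alkyne. A small cost was expected from the fluorophenyl ring as it twisted during the pyramidalization of C5. The forecaster reasoned that trading two pi bonds for two sigma bonds should release energy. The forecaster argued that lost conjugation in the nitrone and the weak nitrogen-oxygen bond should offset part of that.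

Now for the energies: unless something else is named, an energy here is an electronic energy at ωB97M-V/def2-TZVP on geometries from B3LYP-D3(BJ)/def2-SVP in the gas phase and a barrier is counted from the separated molecules. The saddle point lies at a barrier of 13.7 kcal/mol at ωB97M-V/def2-TZVP//B3LYP-D3(BJ)/def2-SVP in the gas phase, in electronic energy, above the separated molecules. The blind forecast of 16.0 kcal/mol for the barrier in electronic energy above the separated molecules at ωB97M-V/def2-TZVP//B3LYP-D3(BJ)/def2-SVP in the gas phase proved 2.3 kcal/mol too high.

Zero-point energy comes in next, giving a barrier of 14.3 kcal/mol at ωB97M-V/def2-TZVP//B3LYP-D3(BJ)/def2-SVP in the gas phase, in electronic energy with zero-point energy, above the separated molecules. Enthalpy gives a barrier of 14.1 kcal/mol at ωB97M-V/def2-TZVP//B3LYP-D3(BJ)/def2-SVP in the gas phase, in enthalpy, above the separated molecules. Free energy then gives a barrier of 26.4 kcal/mol at ωB97M-V/def2-TZVP//B3LYP-D3(BJ)/def2-SVP in the gas phase, in free energy (harmonic, 1 atm), above the separated molecules.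

The treatment of low modes after Grimme places each vibration's entropy between that of a harmonic oscillator and that of a free rotor, the softer the vibration, the closer to the rotor, while zero-point energy and enthalpy stay harmonic. With that treatment the saddle point carries a barrier of 28.0 kcal/mol at ωB97M-V/def2-TZVP//B3LYP-D3(BJ)/def2-SVP in the gas phase, in free energy (low modes after Grimme, 1 atm), above the separated molecules. The standard state is the remaining choice, and it gives a barrier of 24.5 kcal/mol at ωB97M-V/def2-TZVP//B3LYP-D3(BJ)/def2-SVP in the gas phase, in free energy (harmonic, 1 M), above the separated molecules. Its counterpart with the softened low modes is a barrier of 26.1 kcal/mol at ωB97M-V/def2-TZVP//B3LYP-D3(BJ)/def2-SVP in the gas phase, in free energy (low modes after Grimme, 1 M), above the separated molecules.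

Where does the count begin? The two partners also form a complex at the reactant end of the path. Counting from there gives a barrier of 21.8 kcal/mol at ωB97M-V/def2-TZVP//B3LYP-D3(BJ)/def2-SVP in the gas phase, in electronic energy, above the complex of the two partners. The same start gives a barrier of 22.4 kcal/mol at ωB97M-V/def2-TZVP//B3LYP-D3(BJ)/def2-SVP in the gas phase, in free energy (low modes after Grimme, 1 atm), above the complex of the two partners. Counted from the complex of the two partners the barrier in electronic energy at B3LYP-D3(BJ)/def2-SVP in the gas phase is 10.8 kcal/mol higher than counted from the separated molecules. The depth of the complex is no sharp number here: in a double-zeta basis close partners borrow each other's basis functions, and that lowers both the complex and the transition state by a few kcal/mol against the separated molecules.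

The path closes with a -41.2 kcal/mol reaction energy at ωB97M-V/def2-TZVP//B3LYP-D3(BJ)/def2-SVP in the gas phase, in electronic energy, between the minima at the two ends of the path. Its two ends also show a -34.6 kcal/mol reaction energy at B3LYP-D3(BJ)/def2-SVP in the gas phase, in electronic energy, between the minima at the two ends of the path. The molecules themselves show a -49.3 kcal/mol reaction energy at ωB97M-V/def2-TZVP//B3LYP-D3(BJ)/def2-SVP in the gas phase, in electronic energy, between the separate, relaxed molecules of the two sides. The blind forecast of -43.0 kcal/mol for the reaction energy in electronic energy between the separate, relaxed molecules of the two sides at ωB97M-V/def2-TZVP//B3LYP-D3(BJ)/def2-SVP in the gas phase proved 6.3 kcal/mol too high.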